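The bonds that have to be made and broken are read off the labelled reaction `O=C(c1ccc([N+](=O)[O-])cc1)[C@H]1C[C@@H:1]2[N:9]=[N:6][C@H:4]1[CH:5]=[N:3]2>>O=C(c1ccc([N+](=O)[O-])cc1)[C@H]1C[CH:1]=[N:3][CH:5]=[CH:4]1.[N:6]#[N:9]`. As drawn, from left to right, this step is a retro-Diels-Alder loss of dinitrogen from the bicyclic adduct of an azine and an alkene. Two bonds break, C4-N6 and N9-C1, and no pair of atoms unbonded on the left is bonded on the right. On the left stands one bicyclic molecule with C1 and C4 as its bridgeheads, each carrying one hydrogen. Three bridges of two atoms each join them: N9 and N6, doubly bonded to each other, with N9 on C1 and N6 on C4; C5 and N3, also doubly bonded, with C5 on C4 and N3 on C1; and a pair of saturated carbons, a methylene group on C1 and a ring carbon on C4. That ring carbon carries one hydrogen and a ketone carbonyl, whose other side is a benzene ring with a nitro group para to it. On the right stand two molecules. One is dinitrogen, made of N6 and N9, and N6-N9 rises to a triple bond. The other has a single six-membered ring of five carbons and N3, with the ketone-bearing carbon and the methylene group as its two saturated members. In this ring C1-N3 rises to a double bond, N3-C5 drops to a single bond, and C4-C5 rises to a double bond. C1 is now the carbon of a carbon-nitrogen double bond, and C4, bonded to the ketone-bearing carbon, shares a carbon-carbon double bond with C5. A reaction energy is the difference between the separate, relaxed molecules of the two sides; only the level of the energy changes: the geometries are those of B3LYP-D3(BJ)/def2-SVP; all energies are electronic energies in the gas phase. From M06-2X/def2-TZVP to ωB97M-V/def2-TZVP this step's reaction energy goes from -35.3 kcal/mol to -33.4 kcal/mol; the shift is +1.9 kcal/mol. Within the class, over 538 counted steps, the same change of level shifts the reaction energy by +2.1 kcal/mol in the median, by +1.8 kcal/mol to +2.5 kcal/mol in eight of ten; this step, one of those counted, lies inside that span. As to a further step of the class, the class's rule gives its reaction energy at ωB97M-V/def2-TZVP as the one at M06-2X/def2-TZVP plus 2.1 kcal/mol, usually to within 0.4 kcal/mol (how far the span above reaches from its median); it is the shift's spread that the margin measures: how near either level comes to the true value is another matter. This step by the rule: -35.3 kcal/mol plus 2.1 kcal/mol comes to -33.2 kcal/mol; the calculation at ωB97M-V/def2-TZVP has -33.4 kcal/mol; the difference, 0.2 kcal/mol, is inside the margin.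

How often such an estimate holds was counted on some computed cases of the class; for further cases it may hold less often.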